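The forecaster could see the molecules as drawn, the bonds that change, the level and the medium. It saw no number from the calculation, neither an energy nor a length. The drawing it worked from is `CC(C)[C:1]#[N+:5][O-:2].CO[C:4]#[CH:7]>>CO[c:4]1[o:2][n:5][c:1](C(C)C)[cH:7]1`.

The step drawn here, read from left to right, is a 1,3-dipolar cycloaddition of a nitrile oxide to an alkyne.

Partner A is `CC(C)[C:1]#[N+:5][O-:2]`, which bears C1, O2 and N5, and partner B is `[CH:7]#[C:4]OC`, which bears C4 and C7. In partner A an isopropyl group stands on C1, and C1 is joined to N5, which carries O2. In partner B a methoxy group stands on C4, and C7 is the terminal carbon with its hydrogen. Two bonds form, C1-C7 and O2-C4. The product `CO[c:4]1[cH:7][c:1](C(C)C)[n:5][o:2]1` carries a five-membered ring built from C1, N5, O2, C4 and C7.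

What should the two new bonds look like at the transition state? The forecaster reasoned that the methoxy group on C4 would push electron density through the triple bond onto C7. It reasoned that C1 would be the electrophilic end of the dipole. The forecaster expected the chief orbital interaction to run between C7 and C1. The forecaster judged the approach of O2 to C4 electronically less favourable because C4 already bears an oxygen. So the forecaster expected C1-C7 to be the shorter contact and O2-C4 the more stretched one.

What should the barrier be? The forecaster reasoned that matched polarity would lower the electronic barrier relative to a plain alkyne. It reasoned that bringing two rigid linear partners together would add an entropic penalty to the free energy. The forecaster concluded that its figure should be the electronic barrier plus that penalty.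

Where on the path should the transition state lie? The forecaster expected an early one because the new bonds should still be long at the top of the climb. It reasoned that the reactants should be only mildly distorted at that point. It argued that a strongly exergonic ring formation should point the same way.

Now to the calculation, and to the height of the climb. Here the level is ωB97M-V/def2-TZVP//B3LYP-D3(BJ)/def2-SVP in the gas phase, energies are told in free energy (low modes after Grimme, 1 atm) and a barrier is measured from the separated molecules, save where something else is named. In the calculation the climb comes out as a barrier of 26.1 kcal/mol at ωB97M-V/def2-TZVP//B3LYP-D3(BJ)/def2-SVP in the gas phase, in free energy (low modes after Grimme, 1 atm), above the separated molecules. The blind forecast of 22.5 kcal/mol for the barrier in free energy (low modes after Grimme, 1 atm) above the separated molecules at ωB97M-V/def2-TZVP//B3LYP-D3(BJ)/def2-SVP in the gas phase lies 3.6 kcal/mol under the calculated value.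

Where does the path end? The calculation assigns the step a -76.2 kcal/mol reaction energy at ωB97M-V/def2-TZVP//B3LYP-D3(BJ)/def2-SVP in the gas phase, in free energy (low modes after Grimme, 1 atm), between the separate, relaxed molecules of the two sides.

How do the frontier orbitals of the two partners stand? For the first partner the computed values are the HOMO of partner A at -6.8 eV at B3LYP-D3(BJ)/def2-SVP and the LUMO of partner A at 0.6 eV at B3LYP-D3(BJ)/def2-SVP. The second partner has the HOMO of partner B at -6.6 eV at B3LYP-D3(BJ)/def2-SVP and the LUMO of partner B at 1.3 eV at B3LYP-D3(BJ)/def2-SVP. The gap from the HOMO of partner A to the LUMO of partner B at B3LYP-D3(BJ)/def2-SVP, 8.1 eV, is larger than the gap from the HOMO of partner B to the LUMO of partner A at B3LYP-D3(BJ)/def2-SVP, 7.2 eV.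

What do the two new bonds measure at the saddle point? Take the carbon-carbon bond to begin with. The optimised structure has C1-C7 at 2.17 Å at the transition state. The forecast of 2.18 Å for C1-C7 is 0.01 Å longer than the calculated value and counts as a hit. The same bond ends as C1-C7 at 1.43 Å at the product end of the path.

The carbon-oxygen bond is the next question. The saddle point shows O2-C4 at 2.65 Å at the transition state. The forecast of 2.42 Å for O2-C4 is 0.23 Å shorter than the calculated value. The same bond ends as O2-C4 at 1.34 Å at the product end of the path.

The bond orders are of Wiberg's kind, in the IAO basis and the charges are IAO charges, at B3LYP-D3(BJ)/def2-SVP. What do the bonds of the ring look like at the transition state? The two new ones stand at a bond order of 0.27 for C1-C7 at the transition state and a bond order of 0.13 for O2-C4. The bonds brought in by the partners stand at a bond order of 1.37 for N5-O2, a bond order of 2.14 for C1-N5 and a bond order of 2.48 for C7-C4.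

Has charge moved between the partners by then? Partner B has given up 0.06 e of charge at the transition state, and partner A has taken up 0.06 e of charge at the transition state. At the carbon of the dipole the path shows -0.01 e on C1 at the reactant end of the path and 0.04 e on C1 at the transition state. At the oxygen it shows -0.40 e on O2 at the reactant end of the path and -0.39 e on O2 at the transition state. At the terminal alkyne carbon it shows -0.34 e on C7 at the reactant end of the path and -0.33 e on C7 at the transition state. At the carbon with the methoxy group it shows 0.15 e on C4 at the reactant end of the path and 0.19 e on C4 at the transition state.

Where on the path, finally, does the transition state lie? Along the path the bonds change in one stage. C1-C7 has made 22% of its change in bond order at the transition state, and O2-C4 has made 12% of its change in bond order. The two forming bonds have made 17% of their change in bond order on average. The blind forecast that the transition state would be early holds: this is an early transition state.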